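`CC(=O)[N-:9][N+:2](C)=[CH2:1].C[C:8]#[CH:6]>>CC(=O)[N:9]1[N:2](C)[CH2:1][CH:6]=[C:8]1C`

`CC(=O)[N-:9][N+:2](C)=[CH2:1].OC[C:8]#[CH:6]>>CC(=O)[N:9]1[N:2](C)[CH2:1][CH:6]=[C:8]1CO`

As drawn, from left to right, either reaction is a 1,3-dipolar cycloaddition of an azomethine imine to an alkyne.

The single change between the two structures lies in the alkyne: the methyl member has a methyl group on C8, and the hydroxymethyl member has a hydroxymethyl group on that atom. The rest of the drawing is common to both. One partner is an azomethine imine. Its C1 is a methylene end, double-bonded to N2; N2 carries a methyl group and a formal positive charge; N9, bonded to N2, carries an acetyl group and a formal negative charge. The other partner is a terminal alkyne, with C6 as the carbon bearing a hydrogen and C8 as the substituted carbon. In both reactions two bonds form, C1-C6 and N9-C8. As drawn, none breaks outright: C1-N2 drops to a single bond, and C6-C8 drops to a double bond. The changed group stands directly on C8, an atom that gains a bond. Each product is a five-membered ring of N9, N2, C1, C6 and C8, with a double bond between C6 and C8, the acetyl group on N9, a methyl group on N2 and the varied group on C8.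

The two barriers have the same kind of zero: the separated molecules; at 1.0 kcal/mol or less a gap counts as too close to call; the level and the medium stay the same throughout: B3LYP-D3(BJ)/def2-SVP, in the gas phase; the geometries come from B3LYP-D3(BJ)/def2-SVP for both kinds of energy, the harmonic frequencies from the same level; for the free energies every molecule counts as an ideal gas at 1 atm and 298.15 K; at the saddle point the two molecules move as one: of two molecules' translation and rotation only one molecule's is left, and the free energy counts that loss where the electronic energy does not.

In electronic energy the barrier is 8.8 kcal/mol for the methyl member and 3.0 kcal/mol for the hydroxymethyl member: the two lie 5.8 kcal/mol apart, and the hydroxymethyl member has the lower barrier.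

In free energy one finds a barrier of 21.7 kcal/mol for the methyl member and of 17.8 kcal/mol for the hydroxymethyl member; the hydroxymethyl member's is the lower by 3.9 kcal/mol.

The change from electronic energy to free energy moves the methyl member's barrier by +12.9 kcal/mol and the hydroxymethyl member's by +14.8 kcal/mol; the gap, the hydroxymethyl member's barrier less the methyl member's, goes from -5.8 kcal/mol to -3.9 kcal/mol: a move of 1.9 kcal/mol.

Taking the counted pairs of the class together, 150 pairs of 171 reactions, barriers move by 13.8 kcal/mol in the median, gaps by 0.6 kcal/mol, each taken without its sign; in eight of ten pairs the gap moves by 1.0 kcal/mol at most; 104 of the pairs have a gap that is called in electronic energy: in free energy the order is kept in 91 of these, turned round in none and too close to call in 13; this pair is one of those counted.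

For a further pair of this class, the gap in free energy is usually found within 1.0 kcal/mol of the gap in electronic energy; a barrier by itself moves by 13.8 kcal/mol in the median, at least twice as far as a gap (0.6 kcal/mol); the 1.0 kcal/mol comes from the spread of the gaps' moves and says nothing of the error of the harmonic treatment.

Worked on this pair: a move of 1.9 kcal/mol, beyond the allowance of 1.0 kcal/mol; the hydroxymethyl member has the lower barrier in electronic energy and in free energy alike: the order holds.

How often such an estimate holds was counted on some computed cases of the class; for further cases it may hold less often.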